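`CC[C:8]#[N+:2][N-:7]C.FC(F)(F)[N:4]=[CH2:3]`

Look for C8-N4 and N7-C3 in this drawing, the two bonds to be made, and ask which bond has to be broken: `CC[C:8]#[N+:2][N-:7]C.FC(F)(F)[N:4]=[CH2:3]>>CC[C:8]1=[N:2][N:7](C)[CH2:3][N:4]1C(F)(F)F`. The step drawn here, read from left to right, is a 1,3-dipolar cycloaddition of a nitrile imine to an imine. What stands on the left? One molecule is a chain of three atoms, C8, N2 and N7. C8 carries an ethyl group and is drawn with a triple bond to N2, N2 bears a formal plus charge, and N7, with a formal minus charge and a methyl group, is joined to N2 by a single bond. The other molecule is the imine: C3 is a methylene end, drawn double to N4, and N4 carries the trifluoromethyl group. And on the right? You find one neutral molecule, built around a ring of five atoms. The new bond C8-N4 joins the carbon with the ethyl group to the nitrogen with the trifluoromethyl group, and the new bond N7-C3 closes the ring at the methylene carbon. Which bond is gone? None is: each pair of atoms joined on the left is joined on the right as well. What changes in the drawing is this: N4-C3 drops to a single bond, and C8-N2, drawn triple on the left, stands double in the ring. Reaction energies are differences between the separate, relaxed molecules of the two sides; electronic energies in the gas phase are used throughout; one set of geometries, optimised at B3LYP-D3(BJ)/def2-SVP, serves both levels. This step's reaction energy reads -66.8 kcal/mol at M06-2X/def2-TZVP and -69.2 kcal/mol at ωB97M-V/def2-TZVP; the shift is -2.4 kcal/mol. For this class (56 counted steps), the shift has a median of -2.7 kcal/mol, eight of ten from -3.7 kcal/mol to -2.0 kcal/mol; among those counted, this step lies inside that span. With a further step of this class in hand, its reaction energy at M06-2X/def2-TZVP less 2.7 kcal/mol stands for the one at ωB97M-V/def2-TZVP, usually to within 1.0 kcal/mol, that span's farthest reach from its median; what the margin covers is the shift's spread among the counted steps, not the error of either level. For this step the rule yields -66.8 kcal/mol less 2.7 kcal/mol, that is -69.5 kcal/mol; at ωB97M-V/def2-TZVP the calculation gives -69.2 kcal/mol, 0.3 kcal/mol away, inside the margin; if the 2.7 kcal/mol is left out, the gap comes to 2.4 kcal/mol.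

How often such an estimate holds was counted on some computed cases of the class; for further cases it may hold less often.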